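Let us begin with what the forecaster could see: the structures, the bonds that change, the level, the medium and the question asked. It had no number from the calculation in front of it. Here is what we all have on the board: `CS[C:4](=[S:1])[O:9][C:5]1([CH:8](F)F)CCC1>>CS[C:4]([SH:1])=[O:9].F[C:8](F)=[C:5]1CCC1`.

As drawn, from left to right, this step is a Chugaev elimination.

Read the left side with us. C5 is a carbon of a four-membered ring. It bears O9 and C8, and C8 carries two fluorines and H8. O9 links C5 to C4, and C4 holds a methylthio group and a double bond to S1. As drawn, H8-S1 forms, H8-C8 breaks and C5-O9 breaks. C8-C5 rises to a double bond, O9-C4 rises to a double bond, and C4-S1 drops to a single bond. Count along S1, C4, O9, C5, C8 and H8, and we come back to S1: the reacting atoms form a ring of six atoms.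

The forecaster pictured one thermal step with S1 pulling H8 off C8 and C5-O9 stretching at the same time. No charged intermediate should appear along the way. It reasoned that tertiary C5 would bear a partial positive charge comfortably. It argued that the two fluorines on C8 would make H8 more acidic, but that they should discourage positive charge next door. It judged that the alkene on the product side would gain no special stabilization. The forecaster concluded that the tertiary carbon and the acidic hydrogen should lower the barrier somewhat, but that the lowering would be undramatic. It expected C5-O9 to be strongly stretched at the transition state. It expected H8 to be partway over to S1. The forecaster inferred that advanced bond breaking and incomplete hydrogen transfer would make a central transition state.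

Now we turn to the computed structures, beginning with the carbon-oxygen bond. The calculation starts from C5-O9 measuring 1.44 Å at the reactant end of the path. The optimised saddle point has C5-O9 measuring 2.28 Å at the transition state. The forecast of 2.05 Å for C5-O9 proved 0.23 Å too short.

Next we follow the hydrogen. H8 starts on carbon, with H8-C8 measuring 1.10 Å at the reactant end of the path. It ends on sulfur, with H8-S1 measuring 1.35 Å at the product end of the path. Between these two ends, the saddle point has H8-C8 measuring 1.22 Å at the transition state and H8-S1 measuring 1.83 Å. The forecast of 1.65 Å for H8-S1 proved 0.18 Å too short. The same structure shows an angle H8-C8-C5-O9 of 2° at the transition state.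

Now for the height of the climb, with a word on the convention: what follows is electronic energy at PBE0-D3(BJ)/def2-TZVP on geometries from B3LYP-D3(BJ)/def2-SVP in the gas phase, with each barrier counted from the minimum at the reactant end of the path, wherever nothing else is named. For this step the calculation gives a 49.0 kcal/mol barrier in electronic energy above the minimum at the reactant end of the path at PBE0-D3(BJ)/def2-TZVP//B3LYP-D3(BJ)/def2-SVP in the gas phase. The blind forecast of 36.0 kcal/mol for the barrier in electronic energy above the minimum at the reactant end of the path at PBE0-D3(BJ)/def2-TZVP//B3LYP-D3(BJ)/def2-SVP in the gas phase proved 13.0 kcal/mol too low. Next comes a 16.2 kcal/mol reaction energy in electronic energy between the minima at the two ends of the path at PBE0-D3(BJ)/def2-TZVP//B3LYP-D3(BJ)/def2-SVP in the gas phase.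

That leaves the look of the saddle point, and for it we need one more convention: charges are IAO charges and bond orders are Wiberg bond orders in the IAO basis, at B3LYP-D3(BJ)/def2-SVP. On the bonds that form and break, the optimised structure has C5-O9 with a bond order of 0.19 at the transition state, H8-C8 with a bond order of 0.61 and H8-S1 with a bond order of 0.30. Around the ring, it has C8-C5 with a bond order of 1.19, O9-C4 with a bond order of 1.56 and C4-S1 with a bond order of 1.26.

We can also ask how far each bond has travelled. C5-O9 has covered 78% of the way to its product bond order. H8-C8 has covered 33% of the way to its product bond order, and H8-S1 has covered 30% of the way to its product bond order.

What about the sequence along the path? Along the path H8-C8 lags behind C5-O9, and along the path H8-S1 lags behind C5-O9. Along the path H8-C8 and H8-S1 change together. Along the path the bonds change in one stage.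

One last pair of numbers goes on the board. The three forming and breaking bonds have made 47% of their change in bond order on average at the transition state, with a synchronicity of 0.67 at the transition state. The blind forecast that the transition state would be central holds: this is a central transition state. This step's barrier is better taken from ωB97M-V/def2-TZVP, which on the same geometries gives 56.0 kcal/mol.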